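Start with what sits on the reacting atoms. In `CO[B:6](OC)[CH2:2]/[CH:7]=[CH:3]/Cl` the boron B6 carries two methoxy groups and the methylene carbon C2. C2 is joined to C7, and C7 is doubly bonded to C3, the carbon that bears the chlorine. The partner `C=C[CH:5]=[O:1]` is an aldehyde: the carbonyl carbon C5 has a vinyl group on one side and the oxygen O1 on the other.

The product `C=C[C@H:5]([C@H:3](Cl)[CH:7]=[CH2:2])[O:1][B:6](OC)OC` tells which bonds must change. C3-C5 forms, joining the chlorine-bearing carbon to the former carbonyl carbon. B6-O1 forms as well, and C2-B6 breaks, so the boron passes from carbon to oxygen. Within the allyl unit, C3-C7 drops to a single bond and C7-C2 rises to a double bond. O1-C5 drops to a single bond. The product is a borate ester with a new terminal alkene and two new stereocentres, at C3 and C5.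

At the saddle point the reacting atoms form a ring of six atoms, a chair. The geometries come from one level only, the saddle point and the minima on both sides alike, and the other levels are single points on those same structures. How high is the barrier at the level of the geometry? What does each of the other two levels do to that number?

A word on conventions before any energy: the level is B3LYP-D3(BJ)/def2-SVP in the gas phase and the energies are given in electronic energy, unless something else is named; a barrier is counted from the separated molecules.

The shifts come before the barriers. Taking M06-2X to begin with, set against B3LYP-D3(BJ)/def2-SVP, M06-2X/6-311+G(d,p)//B3LYP-D3(BJ)/def2-SVP raises the barrier, counted from the separated molecules, by 5.6 kcal/mol, both in electronic energy in the gas phase. For the remaining level, set against B3LYP-D3(BJ)/def2-SVP, ωB97X-D/def2-TZVP//B3LYP-D3(BJ)/def2-SVP raises the barrier, counted from the separated molecules, by 12.2 kcal/mol, both in electronic energy in the gas phase.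

Now the barriers themselves, in the same order of levels: on the geometries optimised at B3LYP-D3(BJ)/def2-SVP, the saddle point's and those of the minima on both sides, the barrier in electronic energy above the separated molecules in the gas phase comes to 0.3 kcal/mol at B3LYP-D3(BJ)/def2-SVP, 5.8 kcal/mol at M06-2X/6-311+G(d,p) and 12.5 kcal/mol at ωB97X-D/def2-TZVP.

That leaves the energy of the whole step. The geometry's own level yields a reaction energy in electronic energy between the separate, relaxed molecules of the two sides at B3LYP-D3(BJ)/def2-SVP in the gas phase that comes to -41.5 kcal/mol. Next comes a reaction energy in electronic energy between the separate, relaxed molecules of the two sides at M06-2X/6-311+G(d,p)//B3LYP-D3(BJ)/def2-SVP in the gas phase that comes to -42.8 kcal/mol. The calculation closes with a reaction energy in electronic energy between the separate, relaxed molecules of the two sides at ωB97X-D/def2-TZVP//B3LYP-D3(BJ)/def2-SVP in the gas phase that comes to -36.5 kcal/mol.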